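`CO[c:7]1o[cH:2][cH:5][cH:6]1.c1csc([CH:1]=[O:9])c1`

Two bonds have to be made here: C2-C1 forms and C7-O9 forms. None of the drawn bonds breaks outright. The partners are `CO[c:7]1o[cH:2][cH:5][cH:6]1` and `c1csc([CH:1]=[O:9])c1`, and the product is `CO[C@@:7]12O[C@@H:2]([CH:5]=[CH:6]1)[C@@H:1](c1cccs1)[O:9]2`.

What do the drawn structures say about the other bonds? In the furan ring, C2-C5 drops to a single bond and C6-C7 drops to a single bond, while C5-C6 rises to a double bond. In the aldehyde, C1-O9 drops to a single bond. C7 carries the methoxy group, and C1 carries the thienyl ring. In the product both C2 and C7 keep the ring oxygen of the furan, so that oxygen becomes a bridge.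

What does the saddle point look like? The reacting atoms C1, C2, C5, C6, C7 and O9 form a ring of six atoms there, and the arrangement is endo. The saddle point and the minima on both sides were optimised at B3LYP-D3(BJ)/def2-SVP; each other level is a single point on those structures.

How high is the barrier, and how far does the number depend on the level that is named with it? A convention is needed for that: the level is B3LYP-D3(BJ)/def2-SVP in the gas phase and the energies are given in electronic energy, unless something else is named; a barrier is counted from the separated molecules.

What do the three levels give for the barrier? According to the calculation, the barrier in electronic energy above the separated molecules in the gas phase, always with the saddle point and the minima on both sides as optimised at B3LYP-D3(BJ)/def2-SVP, comes to 15.8 kcal/mol at B3LYP-D3(BJ)/def2-SVP, 15.0 kcal/mol at B3LYP-D3(BJ)/6-31G(d) and 20.5 kcal/mol at ωB97X-D/def2-TZVP.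

What is the energy between the two sides? The geometry's own level has a 3.2 kcal/mol reaction energy in electronic energy between the separate, relaxed molecules of the two sides at B3LYP-D3(BJ)/def2-SVP in the gas phase. With the other basis set the computed value is a 1.7 kcal/mol reaction energy in electronic energy between the separate, relaxed molecules of the two sides at B3LYP-D3(BJ)/6-31G(d)//B3LYP-D3(BJ)/def2-SVP in the gas phase. The third level yields a 3.5 kcal/mol reaction energy in electronic energy between the separate, relaxed molecules of the two sides at ωB97X-D/def2-TZVP//B3LYP-D3(BJ)/def2-SVP in the gas phase.

How does each single-point barrier stand against that of the geometry's own level? For the one, in electronic energy in the gas phase, the change from B3LYP-D3(BJ)/def2-SVP to B3LYP-D3(BJ)/6-31G(d)//B3LYP-D3(BJ)/def2-SVP moves the barrier, counted from the separated molecules, by 0.7 kcal/mol, which counts as about the same. For the other, in electronic energy in the gas phase, the change from B3LYP-D3(BJ)/def2-SVP to ωB97X-D/def2-TZVP//B3LYP-D3(BJ)/def2-SVP raises the barrier, counted from the separated molecules, by 4.7 kcal/mol. Outside that comparison, ωB97M-V/def2-TZVP, which benchmarks usually find more accurate, gives this step a reaction energy of -2.4 kcal/mol on the same geometries. Whether the step is uphill or downhill therefore depends on the level.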